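Start with the drawing, and look at which groups sit on the reacting atoms: `COc1ccc([C:6]#[N+:9][N-:7][C:1](OC)=[O:2])cc1>>COc1ccc(-[c:6]2[o:2][c:1](OC)[n:7][n:9]2)cc1`. The step drawn here, read from left to right, is a ring closure of an N-acyl nitrile imine to a 1,3,4-oxadiazole. The ring closes through the carbonyl oxygen of the alkoxycarbonyl group on nitrogen, not through that group's alkoxy oxygen.

What sits at C6? You find a phenyl ring there, with a methoxy group para to C6, and C6 is also triple-bonded to N9. N9 carries the formal plus charge, and its neighbour N7 carries the formal minus charge. What is on N7? You find C1, which bears a methoxy group of its own and is double-bonded to O2. Now read the reactant as a whole: it is an open chain of five atoms, running C6, N9, N7, C1, O2, and you have C6 and O2 as its two ends.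

Which bond has to form? C6-O2 closes, and it is the one new bond of the step. What does that do to the rest of the chain? Take the product in a Kekulé drawing, with alternating single and double bonds around its ring, and compare it with the reactant. C1-O2 drops to a single bond. N7-C1 rises to a double bond. C6-N9 drops to a double bond. Where are the formal charges now? The product as drawn has none on any atom. Its ring has five atoms, and in that ring O2 stands between the two carbons, C1 and C6.

Barriers are told in electronic energy, at B3LYP-D3(BJ)/def2-SVP; the structures are the gas-phase ones throughout, and a solvent model is laid on them in single-point calculations; the zero of every barrier is the reactant at its lowest located minimum. From the gas phase to a conductor-like polarizable continuum model of acetonitrile this step's barrier goes from 11.2 kcal/mol to 12.2 kcal/mol, and the shift is +1.0 kcal/mol. Among the steps counted for the class, 134 in all, eight of ten shifts lie from +0.6 kcal/mol to +1.9 kcal/mol, around a median of +1.5 kcal/mol; this step belongs to those counted and lies within that span. When a further step of the class is taken up, to get the barrier in the conductor-like model of acetonitrile, add 1.5 kcal/mol to the one in the gas phase; the margin that goes with the estimate is 0.9 kcal/mol (so far does the span reach from its median); the margin is as wide as the shift scatters in the class and says nothing of a model's accuracy; more than half of the median shift is margin here (0.9 kcal/mol of 1.5 kcal/mol): the direction carries to a further step, the size much less so. Carried out on this step, the rule gives 11.2 kcal/mol plus 1.5 kcal/mol, that is 12.7 kcal/mol, and the calculation in the conductor-like model of acetonitrile has 12.2 kcal/mol, so that 0.5 kcal/mol lies between the two, inside the margin; had nothing been added, 1.0 kcal/mol would lie between the two.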